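Which bonds change when this ring gives up carbon dioxide, and how high is the barrier to that step?

Start from the drawing: `COC(OC)c1ccc(-[c:7]2[n:3][s:8][c:6](=O)[o:4]2)cc1>>COC(OC)c1ccc([C:7]#[N+:3][S-:8])cc1.O=[C:6]=[O:4]`. C7 carries a benzene ring, and para to that link the benzene ring bears a carbon with two methoxy groups and one hydrogen. C6, the other carbon of the reacting ring, carries a carbonyl oxygen outside the ring. As drawn, from left to right, this step is a loss of carbon dioxide from a 1,3,4-oxathiazol-2-one to a nitrile sulfide.

The reactant holds a five-membered ring of two carbons, one nitrogen, one oxygen and one sulfur. Going round it, C7 is joined to N3, N3 to S8, S8 to C6, C6 to O4, and O4 back to C7. N3, S8 and O4 have no substituent outside the ring. The carbon with the two methoxy groups stands across the benzene ring from C7, and its bonds stay as drawn on both sides of the reaction.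

Two bonds of the five-membered ring break: C7-O4 and S8-C6. The ring therefore falls into two fragments. One holds C6, its carbonyl oxygen and O4; the other holds C7, N3 and S8, still attached to the benzene ring. C6-O4, a single bond in the ring, is a double bond in carbon dioxide, where C6 now bears two doubly bound oxygens. C7-N3, a double bond in the ring as drawn, is a triple bond in the nitrile sulfide. There N3 bears a formal positive charge, and S8, now the terminal atom, bears a formal negative charge.

Gas phase, electronic energies, barriers from the reactant at its lowest located minimum; the geometries come from B3LYP-D3(BJ)/def2-SVP. From M06-2X/def2-TZVP to ωB97M-V/def2-TZVP this step's barrier goes from 40.2 kcal/mol to 41.3 kcal/mol: by +1.1 kcal/mol. The 170 steps of its class computed alike show +1.1 kcal/mol in the median for that change, eight of ten between +0.7 kcal/mol and +1.2 kcal/mol: this step lies inside that span. In eight of ten or more of these steps the class's median, added to the barrier at M06-2X/def2-TZVP, gave the barrier at ωB97M-V/def2-TZVP to within 0.4 kcal/mol: on a next step of the class computed alike allow for that much. On this step itself 40.2 kcal/mol with the median added gives 41.3 kcal/mol, 0.0 kcal/mol from the 41.3 kcal/mol at ωB97M-V/def2-TZVP: within that allowance; with nothing added the two barriers lie 1.1 kcal/mol apart; this step is one of the 170 steps counted.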